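`CC[CH:7]=[N+:9]=[N-:5].C[C:4](C)=[N:1]CC#N`

Which bonds have to be made and broken between C7, N9, N5, N1 and C4 in `CC[CH:7]=[N+:9]=[N-:5].C[C:4](C)=[N:1]CC#N>>CC[C@@H:7]1[N:9]=[N:5][N:1](CC#N)[C:4]1(C)C`?

As drawn, from left to right, this step is a 1,3-dipolar cycloaddition of a diazo compound to an imine.

Two bonds form: C7-C4 and N5-N1. No bond breaks outright. C7-N9 drops to a single bond, and C4-N1 drops to a single bond. N9-N5 is drawn as a double bond on both sides of the arrow.

What does the diazo compound bring to these bonds? In `CC[CH:7]=[N+:9]=[N-:5]`, C7 bears one hydrogen and an ethyl group and is double-bonded to N9. N9 carries the formal positive charge. The terminal atom N5 carries the formal negative charge and has no other substituent.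

What sits at the reacting atoms of the imine? In `C[C:4](C)=[N:1]CC#N`, C4 bears two methyl groups and is double-bonded to N1. N1 bears a methylene group that carries the cyano group, and the bonds of this side chain stand outside the change.

How do the two molecules join? The carbon end of the diazo compound, C7, meets the carbon of the imine, C4. The terminal nitrogen, N5, meets the imine nitrogen, N1. At the saddle point the reacting atoms form a ring of five atoms.

What is new in the product? `CC[C@@H:7]1[N:9]=[N:5][N:1](CC#N)[C:4]1(C)C` holds a five-membered ring of two carbons and three nitrogens in a row, and no formal charge remains. C7 is now a stereocentre as drawn, bearing its ethyl group and its hydrogen, and C4 now bears its two methyl groups between C7 and N1.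

On geometries from B3LYP-D3(BJ)/def2-SVP throughout: electronic energies in the gas phase, with barriers from the separated molecules. This step's barrier reads 11.7 kcal/mol at B3LYP-D3(BJ)/def2-SVP and 15.9 kcal/mol at ωB97M-V/def2-TZVP, a move by +4.2 kcal/mol. In its class, 46 steps computed alike, the same change comes to +3.2 kcal/mol in the median and to between +1.9 kcal/mol and +4.0 kcal/mol in eight of ten: this step lies over the upper end of that span. In eight of ten or more of these steps the class's median, added to the barrier at B3LYP-D3(BJ)/def2-SVP, gave the barrier at ωB97M-V/def2-TZVP to within 1.3 kcal/mol: on a next step of the class computed alike allow for that much. For this step the sum is 14.9 kcal/mol and the barrier at ωB97M-V/def2-TZVP 15.9 kcal/mol: 1.0 kcal/mol apart, within the allowance; the allowance is the longer of the span's two sides, so a step beyond the span's nearer end can still lie within the allowance; with nothing added the two barriers lie 4.2 kcal/mol apart; this step is one of the 46 steps counted.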